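`CC(=O)O[C@@H:4](C)[C:9](=O)[CH:8]=[N+:1]=[N-:2]`

A diazo group sits on C8, a carbonyl group on C9, and an acetoxy group and a methyl group on C4, while C9 is bonded to both C8 and C4. The step as drawn is `CC(=O)O[C@@H:4](C)[C:9](=O)[CH:8]=[N+:1]=[N-:2]>>CC(=O)O[C@@H:4](C)[CH:8]=[C:9]=O.[N:1]#[N:2]`. The step drawn here, read from left to right, is a Wolff rearrangement. On the left stands one molecule, an alpha-diazo ketone that also carries an acetate ester through its oxygen on C4. On the right stand two molecules: a ketene, in which C8 is doubly bonded to C9 and C9 to its oxygen, and dinitrogen. The new bond on the product side is C4-C8. The C4-C9 bond is gone, and the C8-N1 bond is gone as well, leaving N1 and N2 as a separate molecule. The C9-C8 bond, single as drawn in the reactant, rises to a double bond. The N1-N2 bond, double as drawn in the reactant, is triple in dinitrogen, and the formal positive charge on N1 and the formal negative charge on N2 are absent on the product side. C4 is a stereocentre, and the drawing gives it the same arrangement on both sides, with C8 in the place that C9 held. Geometries, harmonic frequencies and energies are all computed at B3LYP-D3(BJ)/def2-SVP in the gas phase; the two reaction energies told here are taken between the separate, relaxed molecules of the two sides, as the product side's energy less the reactant side's; the class is one in which one molecule becomes two; free energies are for ideal gases at 298.15 K, each species at 1 atm. This step's reaction energy: -24.1 kcal/mol in electronic energy, -36.5 kcal/mol in free energy; the correction is -12.4 kcal/mol. -10.5 kcal/mol is the entropy term by itself: splitting one molecule into two trades vibration for translation and rotation; the rest of the correction, -1.9 kcal/mol, is zero-point energy and thermal enthalpy. For the 8,144 computed steps of whatever class in which one molecule becomes two, the largest with 24 non-hydrogen atoms, the correction has a median of -15.1 kcal/mol, and four in five lie between -17.1 kcal/mol and -13.3 kcal/mol; so a step of no known class is estimated by its electronic reaction energy less 15.1 kcal/mol, with 2.0 kcal/mol as the margin. The margin is too narrow for some kinds of splitting, though, which take off about 18 kcal/mol. Counting this class alone, 110 steps give a median correction of -12.7 kcal/mol, four in five between -13.3 kcal/mol and -12.1 kcal/mol; this step's own correction lies inside that range. With the class known, take 12.7 kcal/mol off a further step's electronic reaction energy to get the one in free energy, with a margin of 0.6 kcal/mol, that range's farthest reach from its median; both margins are on the correction between the two kinds of energy, neither on the level's own error. For this step the count of molecules alone leads to -39.2 kcal/mol, the calculation to -36.5 kcal/mol: a gap of 2.7 kcal/mol, outside the count's margin of 2.0 kcal/mol. By the class's rule the estimate is -24.1 kcal/mol less 12.7 kcal/mol, or -36.8 kcal/mol: a gap of 0.3 kcal/mol to the computed -36.5 kcal/mol, inside that rule's margin of 0.6 kcal/mol; on this step the class's rule is the closer of the two. B3LYP-D3(BJ)/def2-SVP puts this step's electronic reaction energy too high: on the same geometries ωB97M-V/def2-TZVP gives -36.2 kcal/mol.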